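`c1cc([C:2]([CH:7]=[C:3]=[O:9])=[O:8])ccn1.C[C:4]#[CH:1]`

Two bonds have to be made, O8-C4 and C3-C1, and you can read both off the reaction as drawn: `c1cc([C:2]([CH:7]=[C:3]=[O:9])=[O:8])ccn1.C[C:4]#[CH:1]>>C[c:4]1[o:8][c:2](-c2ccncc2)[cH:7][c:3](=[O:9])[cH:1]1`. As drawn, from left to right, this step is a [4+2] cycloaddition of an alpha-oxoketene with an alkyne to a 4H-pyran-4-one. And what has to be broken? Among the bonds drawn here, none is cut outright; the others change their order. So what are you looking at on the left? In the first molecule, O8 is double-bonded to C2, and C2 is singly bonded to C7. C7 carries one hydrogen and is double-bonded to C3, and C3 is double-bonded to O9. C2 also bears a pyridine ring, joined through the ring carbon opposite the ring nitrogen. The second molecule is propyne: C1 carries a hydrogen, C4 carries a methyl group, and a triple bond joins the two. Which atom meets which? The carbonyl oxygen O8 on the one side bonds to C4, the alkyne carbon with the methyl group. The central ketene carbon C3 bonds to C1, the alkyne carbon with the hydrogen. Now follow the bonds in between. O8-C2 drops to a single bond. C2-C7 rises to a double bond. C7-C3 drops to a single bond. C4-C1, a triple bond in the alkyne, is a double bond in the product. What is new in the product? You have a six-membered ring of O8, C2, C7, C3, C1 and C4, with O8 as its one ring oxygen. C4 now bears the methyl group, C2 the pyridine ring and C3 the carbonyl oxygen O9, while C7 and C1 bear one hydrogen each. Counted from the separated molecules; in this class two molecules meet at the saddle point; all at B3LYP-D3(BJ)/def2-SVP in the gas phase, the geometries and harmonic frequencies too. Added here is the change in zero-point energy, the energy that a molecule's vibrations keep even at absolute zero. This reaction's barrier: 11.6 kcal/mol in electronic energy, 12.5 kcal/mol with zero-point energy; the correction is +0.9 kcal/mol. In the 239 reactions counted for this class the median correction is +1.0 kcal/mol, four in five from +0.7 kcal/mol to +1.3 kcal/mol. Adding 1.0 kcal/mol to the electronic barrier of each of these reactions gave the one with zero-point energy to within 0.3 kcal/mol in at least four cases in five: the margin to keep. Here: 12.6 kcal/mol by the sum, 12.5 kcal/mol by the calculation: 0.1 kcal/mol apart, inside the margin. B3LYP-D3(BJ)/def2-SVP puts this step's electronic barrier too low: on the same geometries ωB97M-V/def2-TZVP gives 19.2 kcal/mol.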